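`CC(C)(C)/[CH:6]=[CH:7]/[CH2:5][N:3]=[N+:9]=[N-:2]>>CC(C)(C)[C@@H:6]([CH:7]=[CH2:5])[N:2]=[N+:9]=[N-:3]`

`COc1ccc(/[CH:6]=[CH:7]/[CH2:5][N:3]=[N+:9]=[N-:2])cc1>>COc1ccc([C@H:6]([CH:7]=[CH2:5])[N:2]=[N+:9]=[N-:3])cc1`

Each of the two reactions drawn here, read from left to right, is a [3,3]-sigmatropic shift of an allylic azide (Winstein rearrangement).

A single substituent separates the two structures: C6 carries a tert-butyl group in the tert-butyl member and a 4-methoxyphenyl group in the 4-methoxyphenyl member. In the second of these, C6 is attached to a carbon of the benzene ring, and the methoxy group stands on the ring carbon opposite that point of attachment. The rest of the drawing is common to both. Each reactant has a carbon chain of C6, C7 and C5, with a double bond between C6 and C7. The methylene carbon C5 carries the azide through N3, and the azide runs from N3 through N9 to the terminal nitrogen N2. In both members, the N2-C6 bond forms and the N3-C5 bond breaks in the same step. C5-C7 rises to a double bond, and C7-C6 drops to a single bond. The changed group therefore stands directly on an atom that gains a bond. Each product is an azide attached through N2, with N3 now terminal. Its C6 carries a hydrogen, the changed group, the azide and a vinyl group made up of C7 and C5.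

Every barrier below is computed at B3LYP-D3(BJ)/def2-SVP in the gas phase; no lower barrier is named where the two lie within 1.0 kcal/mol; a barrier means, for both members, the height above the reactant at its lowest located minimum; the geometries come from B3LYP-D3(BJ)/def2-SVP for both kinds of energy, the harmonic frequencies from the same level; a free energy here means 298.15 K and an ideal gas at 1 atm for every molecule.

In electronic energy one finds a barrier of 23.5 kcal/mol for the tert-butyl member and of 24.6 kcal/mol for the 4-methoxyphenyl member; between the two lies a gap of 1.1 kcal/mol, the tert-butyl member being the lower.

In free energy the barrier is 24.1 kcal/mol for the tert-butyl member and 24.4 kcal/mol for the 4-methoxyphenyl member: 0.3 kcal/mol apart, and so too close to call.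

The change from electronic energy to free energy moves the tert-butyl member's barrier by +0.6 kcal/mol and the 4-methoxyphenyl member's by -0.2 kcal/mol; with its sign, as the 4-methoxyphenyl member's barrier less the tert-butyl member's, the gap reads +1.1 kcal/mol and then +0.3 kcal/mol: a move of 0.8 kcal/mol.

With 107 pairs of 83 reactions of this class counted, a single barrier moves by a median of 0.1 kcal/mol, the gap of a pair by a median of 0.3 kcal/mol, signs left aside; eight of ten gaps stay within 0.6 kcal/mol; where the gap is called in electronic energy, in 93 pairs, the order holds in free energy in 88, turns in none and is too close to call in 5; this pair is among those counted.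

As for a further pair of this class, what the gap is in electronic energy serves as the estimate in free energy, and eight of ten stay within 0.6 kcal/mol of that; the barriers themselves move no further in this class: 0.1 kcal/mol in the median against 0.3 kcal/mol; these numbers are on the change of the kind of energy alone, not on how true the harmonic treatment is.

With 0.8 kcal/mol, the move of this pair's gap lies beyond the allowance of 0.6 kcal/mol; the pair's order, called in electronic energy, comes too close to call in free energy.

How often such an estimate holds was counted on some computed cases of the class; for further cases it may hold less often.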